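`c1cncc([C:8]2=[CH:5][CH2:9]C[CH2:3]2)c1`

Three bonds have to be made or broken here, H3-H9, H3-C3 and C9-H9, and the reaction as drawn tells you which is which: `c1cncc([C:8]2=[CH:5][CH2:9]C[CH2:3]2)c1>>c1cncc([C:8]2=[CH:3]C[CH:9]=[CH:5]2)c1.[H][H]`. The step drawn here, read from left to right, is a loss of dihydrogen from a five-membered ring (a 1,4-elimination across the ring).

What is the reactant? `[CH:5]1=[C:8](c2cccnc2)[CH2:3]C[CH2:9]1` is a cyclopentene with a pyridine ring on one of its alkene carbons. Walk round the five-membered ring and you meet C8, C5, C9, an unlabelled methylene carbon, and C3, which closes back onto C8. C8 carries the pyridine ring, attached through the carbon next but one to the ring nitrogen, and it bears no hydrogen. C5 is the other alkene carbon and bears one hydrogen. What sits at C3 and C9? Each is a saturated ring carbon with two hydrogens, and in each pair one is named here after its carbon: H3 on C3, H9 on C9. C3 is bonded to C8, C9 is bonded to C5, and the unlabelled methylene carbon stands between C3 and C9.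

Which hydrogens leave? H3-C3 breaks, C9-H9 breaks and H3-H9 forms, so the two named hydrogens leave the ring as dihydrogen, `[H][H]`. What happens to the carbon skeleton? The ring stays closed. C3-C8 rises to a double bond, C5-C9 rises to a double bond, and C8-C5 drops to a single bond. The product `[CH:9]1=[CH:5][C:8](c2cccnc2)=[CH:3]C1` is a cyclopentadiene: its new double bonds are C3-C8 and C5-C9, C3 and C9 now bear one hydrogen each, and the pyridine ring remains on C8.

Electronic energies in the gas phase, barriers from the reactant at its lowest located minimum; both levels on geometries from B3LYP-D3(BJ)/def2-SVP. This step's barrier reads 63.3 kcal/mol at B3LYP/def2-SVP and 61.2 kcal/mol at B3LYP-D3(BJ)/def2-SVP, a move by -2.1 kcal/mol. Among the 149 steps of its class computed alike the median move is -1.5 kcal/mol; between -2.1 kcal/mol and -0.9 kcal/mol lie eight of ten: this step lies at the lower edge of that span. For a next step of this class computed alike: add the class's median to the barrier at B3LYP/def2-SVP and allow for 0.6 kcal/mol: so near the sum came to the barrier at B3LYP-D3(BJ)/def2-SVP in eight of ten or more of these steps. On this step itself 63.3 kcal/mol with the median added gives 61.8 kcal/mol, 0.6 kcal/mol from the 61.2 kcal/mol at B3LYP-D3(BJ)/def2-SVP: within that allowance.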